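Two bonds have to break in `C[C@@H:5]1[CH:8]=[C:3](Br)[CH2:6][N:4]=[N:7]1>>C/[CH:5]=[CH:8]/[C:3](Br)=[CH2:6].[N:4]#[N:7]`: C5-N7 and C6-N4. The remaining changes are changes of order: C5-C8 rises to a double bond, C3-C6 rises to a double bond, N4-N7 rises to a triple bond, and C8-C3 drops to a single bond. You can read all of this from the drawing. The reactant is a ring of six atoms, with a methyl group on one carbon and a bromine on another.

The step drawn here, read from left to right, is a retro-Diels-Alder loss of dinitrogen from a 3,6-dihydropyridazine to a diene.

Now the questions for today. How high is this step? Does one saddle point have one height or several? Which way does each choice move the number?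

Before any number, the convention: unless something else is named, an energy here is an electronic energy at ωB97M-V/def2-TZVP on geometries from B3LYP-D3(BJ)/def2-SVP in the gas phase, and a barrier is counted from the reactant at its lowest located minimum. The step comes out with a barrier of 11.8 kcal/mol in electronic energy above the reactant at its lowest located minimum at ωB97M-V/def2-TZVP//B3LYP-D3(BJ)/def2-SVP in the gas phase.

Now walk through the kinds of energy, one at a time. What happens once the vibrations get their zero-point energy? You arrive at a barrier of 10.1 kcal/mol in electronic energy with zero-point energy above the reactant at its lowest located minimum at ωB97M-V/def2-TZVP//B3LYP-D3(BJ)/def2-SVP in the gas phase. And with the thermal terms of the enthalpy? Here you find a barrier of 10.3 kcal/mol in enthalpy above the reactant at its lowest located minimum at ωB97M-V/def2-TZVP//B3LYP-D3(BJ)/def2-SVP in the gas phase. Then entropy enters, for the free energy. The step now stands at a barrier of 9.9 kcal/mol in free energy (harmonic, 1 atm) above the reactant at its lowest located minimum at ωB97M-V/def2-TZVP//B3LYP-D3(BJ)/def2-SVP in the gas phase. What about the standard state? The calculation places the step at a barrier of 9.9 kcal/mol in free energy (harmonic, 1 M) above the reactant at its lowest located minimum at ωB97M-V/def2-TZVP//B3LYP-D3(BJ)/def2-SVP in the gas phase.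

Next come the low modes: in the treatment after Grimme, each vibration's entropy lies between that of a harmonic oscillator and that of a free rotor, the softer the vibration the closer to the rotor, while zero-point energy and enthalpy stay harmonic. Treated this way, the step shows a barrier of 9.9 kcal/mol in free energy (low modes after Grimme, 1 atm) above the reactant at its lowest located minimum at ωB97M-V/def2-TZVP//B3LYP-D3(BJ)/def2-SVP in the gas phase. Beside it stands a barrier of 9.9 kcal/mol in free energy (low modes after Grimme, 1 M) above the reactant at its lowest located minimum at ωB97M-V/def2-TZVP//B3LYP-D3(BJ)/def2-SVP in the gas phase.

Now hold the geometries still and change the method. How do the levels line up? The barrier in electronic energy above the reactant at its lowest located minimum in the gas phase, always with the saddle point and the minima on both sides as optimised at B3LYP-D3(BJ)/def2-SVP, comes to 8.8 kcal/mol at B3LYP-D3(BJ)/def2-SVP, 7.2 kcal/mol at B3LYP-D3(BJ)/def2-TZVP, 11.3 kcal/mol at M06-2X/6-31G(d), 10.9 kcal/mol at M06-2X/def2-TZVP and 11.8 kcal/mol at ωB97M-V/def2-TZVP. Set each one against the level that supplied the geometries, beginning with the same functional in its bigger basis. Going from B3LYP-D3(BJ)/def2-SVP to B3LYP-D3(BJ)/def2-TZVP//B3LYP-D3(BJ)/def2-SVP, in electronic energy in the gas phase, lowers the barrier, counted from the reactant at its lowest located minimum, by 1.6 kcal/mol. Then comes the pair from the second functional. Going from B3LYP-D3(BJ)/def2-SVP to M06-2X/6-31G(d)//B3LYP-D3(BJ)/def2-SVP, in electronic energy in the gas phase, raises the barrier, counted from the reactant at its lowest located minimum, by 2.5 kcal/mol. Going from B3LYP-D3(BJ)/def2-SVP to M06-2X/def2-TZVP//B3LYP-D3(BJ)/def2-SVP, in electronic energy in the gas phase, raises the barrier, counted from the reactant at its lowest located minimum, by 2.1 kcal/mol.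

Last comes the medium, and you meet two continuum models of one solvent. Going from the gas phase to a conductor-like polarizable continuum model of acetonitrile at B3LYP-D3(BJ)/def2-SVP, in electronic energy, raises the barrier, counted from the reactant at its lowest located minimum, by 1.5 kcal/mol. Going from the gas phase to the SMD (solvation model based on density) continuum model of acetonitrile at B3LYP-D3(BJ)/def2-SVP, in electronic energy, raises the barrier, counted from the reactant at its lowest located minimum, by 2.0 kcal/mol. Then take the same two models for a second solvent. Going from the gas phase to a conductor-like polarizable continuum model of toluene at B3LYP-D3(BJ)/def2-SVP, in electronic energy, moves the barrier, counted from the reactant at its lowest located minimum, by 0.8 kcal/mol, which counts as about the same. Going from the gas phase to the SMD (solvation model based on density) continuum model of toluene at B3LYP-D3(BJ)/def2-SVP, in electronic energy, raises the barrier, counted from the reactant at its lowest located minimum, by 1.2 kcal/mol.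

Where does the step lead? It delivers `C=C(Br)/C=C/C` and `N#N`. For this change the calculation gives a reaction energy in electronic energy between the minima at the two ends of the path at ωB97M-V/def2-TZVP//B3LYP-D3(BJ)/def2-SVP in the gas phase that comes to -36.7 kcal/mol. Beside it stands a reaction energy in electronic energy between the minima at the two ends of the path at B3LYP-D3(BJ)/def2-SVP in the gas phase that comes to -32.5 kcal/mol.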